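A student asks: which bonds change in this step, and how high is its barrier?

Let us begin with the drawing: `CC(=O)O[C:9]1=[C:5](C)[CH2:1]S[CH2:8]1>>CC(=O)O[c:9]1[c:5](C)[cH:1]s[cH:8]1.[H][H]`. C9 carries the acetoxy group through its ester oxygen, and C5 carries a methyl group. A double bond joins C5 to C9. C1 is bonded to C5 and C8 is bonded to C9, and the sulfur atom links C1 to C8. The drawn ring therefore has five members. C1 bears H1 and C8 bears H8. H1-H8 forms, and H1-C1 and C8-H8 break. As drawn, from left to right, this step is a loss of dihydrogen from a five-membered ring (a 1,4-elimination across the ring).

What would one expect from these structures alone? The forecaster reasoned from them without any number. The forecaster reasoned that a half-finished transfer would leave a radical or an ion pair on the ring, so no intermediate should last and the path should run in one stage. It reasoned that H1-C1 and C8-H8 were strong and had to weaken before H1-H8 repaid the cost, and it expected the sulfur lone pair to ease the climb. It expected a transition state roughly midway with both of those bonds stretched, so it judged that state central. The forecaster thought the carbonyl oxygen of the acetoxy group could lean toward H8 and polarize C8-H8. It judged the methyl group on C5 a weaker donor toward C1. It expected C8-H8 to change before H1-C1.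

Now to the calculation. Unless something else is named, barriers are counted from the minimum at the reactant end of the path and given in electronic energy, in the gas phase, at B3LYP-D3(BJ)/def2-SVP. Bond orders are Wiberg bond orders in the IAO basis.

Keep your eye on H1 and H8: the point at 7% of the stretch of the path in which the bonds change has an electronic energy at B3LYP-D3(BJ)/def2-SVP in the gas phase of 36.8 kcal/mol above the minimum at the reactant end of the path, with 1.52 Å for H1-H8 (bond order 0.06), 1.24 Å for H1-C1 (0.85), 1.24 Å for C8-H8 (0.85).

Where does the transition state lie? The transition state lies at 36% of the stretch of the path in which the bonds change. The blind forecast that the transition state would be central holds: early or late is judged here by the bond orders: on average the three forming and breaking bonds have come 50% of their way at the transition state (early under 40%, late over 60%), which makes it central; the place on the way, in per cent of the stretch, is a second measure.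

How high is the barrier? The calculation gives a barrier of 65.8 kcal/mol at ωB97M-V/def2-TZVP//B3LYP-D3(BJ)/def2-SVP in the gas phase, in electronic energy, above the minimum at the reactant end of the path, and beside it stands a barrier of 61.8 kcal/mol at B3LYP-D3(BJ)/def2-SVP in the gas phase, in electronic energy, above the minimum at the reactant end of the path. The blind forecast of 45.0 kcal/mol for the barrier in electronic energy above the minimum at the reactant end of the path at B3LYP-D3(BJ)/def2-SVP in the gas phase lies 16.8 kcal/mol under the calculated value.

Do H1-C1 and C8-H8 change one after the other? The blind forecast that C8-H8 would change before H1-C1 along the path does not hold: along the path C8-H8 and H1-C1 change together. At the transition state, C8-H8 and H1-C1 are about equally far along at the transition state. Now H1 itself: along the path H1-C1 and H1-H8 change together.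

How many stages does the path have? The blind forecast that the path would run in one stage holds: the path has a single stage.

Look again at H1 and H8: the point at 99% of the stretch of the path in which the bonds change has an electronic energy at B3LYP-D3(BJ)/def2-SVP in the gas phase of 36.0 kcal/mol above the minimum at the reactant end of the path, with 0.77 Å for H1-H8 (bond order 0.93), 2.16 Å for H1-C1 (0.04), 2.15 Å for C8-H8 (0.04). At 99% of that stretch the path is not yet at its end: the energy there lies 20.3 kcal/mol above the minimum at the product end of the path. The step comes with a reaction energy of 15.7 kcal/mol at B3LYP-D3(BJ)/def2-SVP in the gas phase, in electronic energy, between the minima at the two ends of the path.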